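What sits on the reacting atoms has to be known before anything else, and the structures as drawn tell it: `C1Cc2c(c[n:7]cc2-c2ccc(cc2F)Cl)[C@H](C1)NC(CC)=O.[CH3:4][Cl:1]>>c1(-c2c[n+:7](cc3c2CCC[C@@H]3NC(CC)=O)[CH3:4])c(F)cc(cc1)Cl.[Cl-:1]`. N7 is a ring nitrogen with no substituent, and each of its two ring neighbours carries a hydrogen. The aryl group, with its chlorine and fluorine, stands on the ring carbon next but one to N7. C4 carries three hydrogens and Cl1. The heteroarene ring is fused to a second six-membered ring, which bears the amide group. Between the two sides of the equation, N7-C4 forms and C4-Cl1 breaks; in the product N7 has a formal positive charge and Cl1 is chloride.

The drawing shows an SN2 attack on an alkyl halide by a pyridine-type ring nitrogen.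

How high is the saddle point of this step? And what must be stated for any such figure to mean something: which kind of energy, and which zero?

Values are gas-phase electronic energy, counted from the isolated molecules, save where noted. A neural network potential named OrbMol v2 supplied the energies and structures.

Bare electronic energy comes first: the step has a barrier of 30.4 kcal/mol, in electronic energy, above the separate molecules. The path started from a single initial conformer.

Is one kind of energy enough? What happens to the figure when the vibrations enter? The free energy used here takes the low modes after Grimme: each vibration's entropy lies between that of a harmonic oscillator and that of a free rotor, the softer the vibration the closer to the rotor, while zero-point energy and enthalpy stay harmonic. With that treatment, in free energy (1 atm, 298 K, low modes treated after Grimme), the barrier counted from the isolated molecules is 11.7 kcal/mol above its value in electronic energy. The step then has a barrier of 42.1 kcal/mol, in free energy, above the separated molecules.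

One doubt remains: where does the count begin? The two reactants can be taken apart, or taken as the pair that they form. Counting from the partners' complex instead of the separate molecules adds 2.7 kcal/mol to the electronic barrier. Electronic energy gives a barrier of 33.1 kcal/mol, in electronic energy, above the complex of both partners. Free energy gives a barrier of 35.5 kcal/mol, in free energy, above the complex of both partners. The potential approximates ωB97M-V in def2-TZVPD.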